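In the step `CC(=O)C1=CC(=O)[CH:5]=[CH:10]C1=O.C[C:2](=[O:1])[O:9][OH:6]>>CC(=O)C1=CC(=O)[C@@H:5]2[C@H:10](C1=O)[O:6]2.C[C:2]([OH:1])=[O:9]`, C5 and C10 carry one hydrogen each and are joined by a double bond, and each of them is bonded to a ring carbonyl carbon. That ring has six atoms and bears an acetyl group on its remaining double bond. In the peracid, O6 carries H6 and is bonded to O9, and O9 is bonded to C2, which also bears the carbonyl oxygen O1 and a methyl group. The step drawn here, read from left to right, is an epoxidation of an alkene by a peracid (the Prilezhaev reaction). As drawn, C5-O6, C10-O6 and H6-O1 form, while O6-H6 and O6-O9 break. C5-C10 drops to a single bond, C2-O1 drops to a single bond, and O9-C2 rises to a double bond. The product keeps the acetyl group and both ring carbonyls, and O6 now bridges C5 and C10.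

The forecaster reasoned that the double bond would act as the nucleophile toward the electrophilic O6. The forecaster thought that the flanking carbonyls withdrew electron density through conjugation. The barrier should therefore stand above that of a simple alkene. A synchronous transition state and a stabilised leaving acid were expected to keep it from running away. The forecaster reasoned that swapping a weak oxygen-oxygen bond and a carbon-carbon pi bond for two strong carbon-oxygen sigma bonds would drive the step. Turning a peracid into an ordinary carboxylic acid should add to that drive. Lost conjugation in the ring and the new epoxide would trim it, but the step should still run strongly downhill.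

From here on, unless the sentence names something else, read every energy as electronic energy at ωB97M-V/def2-TZVP on geometries from B3LYP-D3(BJ)/def2-SVP in the gas phase and every barrier as measured from the separated molecules. The calculation finds a barrier of 29.1 kcal/mol in electronic energy above the separated molecules at ωB97M-V/def2-TZVP//B3LYP-D3(BJ)/def2-SVP in the gas phase. On the height of the climb, the blind forecast of 25.0 kcal/mol for the barrier in electronic energy above the separated molecules at ωB97M-V/def2-TZVP//B3LYP-D3(BJ)/def2-SVP in the gas phase turned out 4.1 kcal/mol too low.

The same structures can be read at other levels. Level after level on the same structures (the saddle point and the minima on both sides, from B3LYP-D3(BJ)/def2-SVP), the barrier in electronic energy above the separated molecules in the gas phase reads 17.4 kcal/mol at B3LYP-D3(BJ)/def2-SVP, 19.8 kcal/mol at B3LYP-D3(BJ)/def2-TZVP, 20.4 kcal/mol at PBE0-D3(BJ)/def2-SVP, 29.6 kcal/mol at ωB97X-D/def2-TZVP and 29.1 kcal/mol at ωB97M-V/def2-TZVP. Counted as a shift, set against B3LYP-D3(BJ)/def2-SVP, B3LYP-D3(BJ)/def2-TZVP//B3LYP-D3(BJ)/def2-SVP raises the barrier, counted from the separated molecules, by 2.4 kcal/mol; both barriers are in electronic energy in the gas phase. Likewise, set against B3LYP-D3(BJ)/def2-SVP, PBE0-D3(BJ)/def2-SVP//B3LYP-D3(BJ)/def2-SVP raises the barrier, counted from the separated molecules, by 3.0 kcal/mol; both barriers are in electronic energy in the gas phase. In the same way, set against B3LYP-D3(BJ)/def2-SVP, ωB97X-D/def2-TZVP//B3LYP-D3(BJ)/def2-SVP raises the barrier, counted from the separated molecules, by 12.2 kcal/mol; both barriers are in electronic energy in the gas phase.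

The path leads to the epoxide `CC(=O)C1=CC(=O)[C@H]2O[C@H]2C1=O` and the acid `CC(=O)O`. The step ends with a reaction energy that comes to -48.6 kcal/mol in electronic energy between the minima at the two ends of the path at ωB97M-V/def2-TZVP//B3LYP-D3(BJ)/def2-SVP in the gas phase. The same ends show a reaction energy that comes to -47.4 kcal/mol in electronic energy between the minima at the two ends of the path at B3LYP-D3(BJ)/def2-SVP in the gas phase. Beside them stands a reaction energy that comes to -44.6 kcal/mol in electronic energy between the separate, relaxed molecules of the two sides at ωB97M-V/def2-TZVP//B3LYP-D3(BJ)/def2-SVP in the gas phase. The blind forecast of -47.0 kcal/mol for the reaction energy in electronic energy between the separate, relaxed molecules of the two sides at ωB97M-V/def2-TZVP//B3LYP-D3(BJ)/def2-SVP in the gas phase turned out 2.4 kcal/mol too low.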